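In `C[C:1](C)(/[CH:7]=[CH:4]/c1ccc(C#N)cc1)[S:2][C:8]#[N:9]>>C[C:1](C)=[CH:7][C@H:4](c1ccc(C#N)cc1)[N:9]=[C:8]=[S:2]`, N9-C4 has to form and S2-C1 has to break. The step drawn here, read from left to right, is a [3,3]-sigmatropic rearrangement of an allylic cyanate or thiocyanate to an isocyanate or isothiocyanate. Around these two bonds, C8-S2 rises to a double bond, C1-C7 rises to a double bond and C7-C4 drops to a single bond, and the triple bond N9-C8 ends as a double bond. C1 carries two methyl groups, and C4 carries the aryl ring with its cyano group. The atoms S2, C1, C7, C4, N9 and C8 are the reacting atoms, and at the transition state they form a ring of six atoms.

How high is the saddle point of this step? Which number deserves the name of the barrier, once the kind of energy and the starting point of the count are open to choice? And how far apart do those numbers lie?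

The level is ωB97M-V/def2-TZVP//B3LYP-D3(BJ)/def2-SVP in the gas phase, the energies are given in electronic energy and a barrier is counted from the reactant at its lowest located minimum, unless something else is named. Counted in this plain way, the step has a barrier of 23.7 kcal/mol in electronic energy above the reactant at its lowest located minimum at ωB97M-V/def2-TZVP//B3LYP-D3(BJ)/def2-SVP in the gas phase. Next on the ladder of energies stands a barrier of 23.0 kcal/mol in electronic energy with zero-point energy above the reactant at its lowest located minimum at ωB97M-V/def2-TZVP//B3LYP-D3(BJ)/def2-SVP in the gas phase.

The enthalpy of activation is the difference in enthalpy between the transition state and the reactant, built from the electronic energy with the zero-point and thermal terms. For this step the calculation reports a barrier of 22.8 kcal/mol in enthalpy above the reactant at its lowest located minimum at ωB97M-V/def2-TZVP//B3LYP-D3(BJ)/def2-SVP in the gas phase.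

Free energy comes next, and the harmonic treatment of the modes leads to a barrier of 23.4 kcal/mol in free energy (harmonic, 1 atm) above the reactant at its lowest located minimum at ωB97M-V/def2-TZVP//B3LYP-D3(BJ)/def2-SVP in the gas phase. A different treatment of the low modes leads to a barrier of 23.0 kcal/mol in free energy (low modes after Grimme, 1 atm) above the reactant at its lowest located minimum at ωB97M-V/def2-TZVP//B3LYP-D3(BJ)/def2-SVP in the gas phase. Going from electronic energy to free energy (low modes after Grimme, 1 atm) at B3LYP-D3(BJ)/def2-SVP in the gas phase moves the barrier, counted from the reactant at its lowest located minimum, by 0.7 kcal/mol: the two values count as about the same. The standard state remains as the last choice on the ladder. The harmonic route then arrives at a barrier of 23.4 kcal/mol in free energy (harmonic, 1 M) above the reactant at its lowest located minimum at ωB97M-V/def2-TZVP//B3LYP-D3(BJ)/def2-SVP in the gas phase. The route with treated low modes arrives at a barrier of 23.0 kcal/mol in free energy (low modes after Grimme, 1 M) above the reactant at its lowest located minimum at ωB97M-V/def2-TZVP//B3LYP-D3(BJ)/def2-SVP in the gas phase.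

From where is the barrier counted? All the figures so far start at the reactant at its lowest located minimum. The minimum at the reactant end of the path is a starting point of its own, and from it the calculation has a barrier of 23.8 kcal/mol in electronic energy above the minimum at the reactant end of the path at ωB97M-V/def2-TZVP//B3LYP-D3(BJ)/def2-SVP in the gas phase.

Where does the step lead? The step ends with a reaction energy that comes to -1.7 kcal/mol in electronic energy between the minima at the two ends of the path at ωB97M-V/def2-TZVP//B3LYP-D3(BJ)/def2-SVP in the gas phase. The path closes with a reaction energy that comes to -7.7 kcal/mol in electronic energy between the minima at the two ends of the path at B3LYP-D3(BJ)/def2-SVP in the gas phase.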